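Bonds to track in `COC[C:5]#[N+:2][N-:10][C:6](C)=[C:8](C)[CH3:3]>>COC/[CH:5]=[N:2]/[N:10]=[C:6](/C)[C:8](C)=[CH2:3]`: H3-C3 breaks, H3-C5 forms. Everything else is bookkeeping along the chain C3, C8, C6, N10, N2, C5, six atoms long. On the left, C3 is a methyl carbon on C8, C8 is double-bonded to C6, C6 carries N10, N10 bears the negative charge, N2 the positive one, and C5 is the nitrile carbon with its methoxymethyl group. On the right both formal charges are gone and C3 is a methylene end. C3-C8 rises to a double bond, C8-C6 drops to a single bond, and C6-N10 rises to a double bond. N2-C5 is drawn triple on the left and double on the right. As drawn, from left to right, this step is a [1,6] shift of hydrogen from a methyl group, cis to the dipole on the far carbon of the vinyl group, to the nitrile carbon of an N-vinyl nitrile imine, giving an azine. This shift is one of two rival steps of this nitrile imine, and this calculation does not show it to beat the other, ring closure to a 4H-pyrazole.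

The saddle point and the minima on both sides were optimised at B3LYP-D3(BJ)/def2-SVP, the geometry's own level, and every other level here is a single point on those structures. Open questions for me: how high is the saddle point for carrying H3 from C3 to C5 at that level? What does each single point do to that number? How far does the product lie from the reactant in energy, level by level? For the energies, the level is B3LYP-D3(BJ)/def2-SVP in the gas phase, the energies are given in electronic energy and a barrier is counted from the reactant at its lowest located minimum, unless something else is named.

Shifts come first, barriers after them, and I take the levels by their names, one functional after another, one basis set after another. To begin, with B3LYP-D3(BJ)/def2-SVP as the reference, B3LYP/6-31G(d)//B3LYP-D3(BJ)/def2-SVP moves the barrier, counted from the reactant at its lowest located minimum, by no more than 0.5 kcal/mol, in electronic energy in the gas phase: the two values count as about the same. Next, the dispersion term of the reference level gets its own look: at B3LYP-D3(BJ)/def2-SVP, in electronic energy, the D3(BJ) dispersion term lowers the barrier, counted from the reactant at its lowest located minimum, by 1.1 kcal/mol. Two single points remain. For the first of them, with B3LYP-D3(BJ)/def2-SVP as the reference, M06-2X/6-311+G(d,p)//B3LYP-D3(BJ)/def2-SVP gives a barrier, counted from the reactant at its lowest located minimum, that is 1.5 kcal/mol higher, in electronic energy in the gas phase. For the second, with B3LYP-D3(BJ)/def2-SVP as the reference, M06-2X/def2-TZVP//B3LYP-D3(BJ)/def2-SVP gives a barrier, counted from the reactant at its lowest located minimum, that is 2.7 kcal/mol higher, in electronic energy in the gas phase.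

Now the barriers themselves, same order, the reference level at the head of the list. H3 moving from C3 to C5 costs a barrier that comes to 24.6 kcal/mol above the reactant at its lowest located minimum, in electronic energy at B3LYP-D3(BJ)/def2-SVP in the gas phase. The first single point has a barrier that comes to 25.1 kcal/mol above the reactant at its lowest located minimum, in electronic energy at B3LYP/6-31G(d)//B3LYP-D3(BJ)/def2-SVP in the gas phase. Taking the dispersion term away leaves a barrier that comes to 25.7 kcal/mol above the reactant at its lowest located minimum, in electronic energy at B3LYP/def2-SVP//B3LYP-D3(BJ)/def2-SVP in the gas phase. The next single point has a barrier that comes to 26.1 kcal/mol above the reactant at its lowest located minimum, in electronic energy at M06-2X/6-311+G(d,p)//B3LYP-D3(BJ)/def2-SVP in the gas phase. The final one has a barrier that comes to 27.3 kcal/mol above the reactant at its lowest located minimum, in electronic energy at M06-2X/def2-TZVP//B3LYP-D3(BJ)/def2-SVP in the gas phase.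

Then the other end of the path: the azine `[CH2:3]=[C:8](C)/[C:6](C)=[N:10]\[N:2]=[CH:5]\COC`, which carries the former H3 on C5. Reaction energies go in the same order of levels. The reference level has a -17.5 kcal/mol reaction energy between the reactant and the product, each at its lowest located minimum, in electronic energy at B3LYP-D3(BJ)/def2-SVP in the gas phase. The first single point has a -18.7 kcal/mol reaction energy between the reactant and the product, each at its lowest located minimum, in electronic energy at B3LYP/6-31G(d)//B3LYP-D3(BJ)/def2-SVP in the gas phase. The dispersion-free single point has a -16.3 kcal/mol reaction energy between the reactant and the product, each at its lowest located minimum, in electronic energy at B3LYP/def2-SVP//B3LYP-D3(BJ)/def2-SVP in the gas phase. The next single point has a -22.9 kcal/mol reaction energy between the reactant and the product, each at its lowest located minimum, in electronic energy at M06-2X/6-311+G(d,p)//B3LYP-D3(BJ)/def2-SVP in the gas phase. The final one closes with a -21.4 kcal/mol reaction energy between the reactant and the product, each at its lowest located minimum, in electronic energy at M06-2X/def2-TZVP//B3LYP-D3(BJ)/def2-SVP in the gas phase.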